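At the reactant end two molecules lie side by side, with every bond still as drawn. One is `[CH:2]#[N+:8][NH-:3]`, a chain of three heavy atoms in which the carbon C2 is triply bonded to the positively charged N8, and N8 carries the negatively charged N3. The other is `O=C1N(C2CC2)C(=O)[CH:4]=[CH:9]1`, a five-membered imide ring with a cyclopropyl group on its nitrogen and a carbon-carbon double bond, C9-C4, between its two carbonyl carbons.

The product is `O=C1N(C2CC2)C(=O)[C@H:4]2[NH:3][N:8]=[CH:2][C@@H:9]12`. Reading it against the starting structures shows what must happen. C2-C9 forms and N3-C4 forms, so a second five-membered ring is fused onto the imide. In the drawn structures C2-N8 drops to a double bond and C9-C4 drops to a single bond. The reacting atoms C2, N8, N3, C4 and C9 make up a ring of five atoms at the transition state.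

Several things are open. Where do the ends of the two molecules stand when the bond changes set in? Where on the path does the transition state lie, and how high is it? How far along is each of the two new bonds there? Does the path pause anywhere between the two ends?

To follow the path, two conventions are needed. For the energies, the level is B3LYP-D3(BJ)/def2-SVP in the gas phase and the energies are given in electronic energy, unless something else is named; a barrier is counted from the complex of the two partners. For the bonds, by bond order is meant the Wiberg bond order in the IAO basis.

Look now at the two gaps that have to close, from C2 to C9 and from N3 to C4. In the calculation, at 2% of the stretch of the path in which the bonds change the electronic energy at B3LYP-D3(BJ)/def2-SVP in the gas phase is 1.7 kcal/mol above the complex of the two partners, with C2-C9 at 2.74 Å (bond order 0.06), N3-C4 at 2.68 Å (0.07).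

Where is the top of the path? According to the computed path, the transition state lies at 33% of the stretch of the path in which the bonds change. Measured on the bonds themselves, judged by how far the bond changes have come, the transition state is early.

What do the two gaps look like at that place? There, at 33% of the stretch of the path in which the bonds change the electronic energy at B3LYP-D3(BJ)/def2-SVP in the gas phase is 4.9 kcal/mol above the complex of the two partners, with C2-C9 at 2.33 Å (bond order 0.24), N3-C4 at 2.38 Å (0.22).

Which of the two new bonds has come further at the saddle point? By the computed bond orders, C2-C9 and N3-C4 are about equally far along at the transition state.

Is there any resting place on the way? The computed profile has its answer: the path has a single stage.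

Beyond the top, the thing to watch is again the pair of closing contacts, together with the energy. On the product side of the saddle point, at 51% of the stretch of the path in which the bonds change the electronic energy at B3LYP-D3(BJ)/def2-SVP in the gas phase is 0.7 kcal/mol above the complex of the two partners, with C2-C9 at 2.10 Å (bond order 0.49), N3-C4 at 2.21 Å (0.41).

How high, then, is the climb that the two molecules must make? The geometry's own level yields a barrier of 4.9 kcal/mol in electronic energy above the complex of the two partners at B3LYP-D3(BJ)/def2-SVP in the gas phase. Energies recomputed on the same geometries give a barrier of 6.3 kcal/mol in electronic energy above the complex of the two partners at ωB97M-V/def2-TZVP//B3LYP-D3(BJ)/def2-SVP in the gas phase.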